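`COC(=O)[C:7]1=[CH:1][CH:8]=[CH:4]C1.C[CH:5]=[O:3]`

Which bonds have to be made when C4 meets C5 and C7 meets O3, and which have to give way? Look at the step as drawn: `COC(=O)[C:7]1=[CH:1][CH:8]=[CH:4]C1.C[CH:5]=[O:3]>>COC(=O)[C@@:7]12C[C@@H:4]([CH:8]=[CH:1]1)[C@H:5](C)[O:3]2`. The step drawn here, read from left to right, is a hetero-Diels-Alder reaction of a diene with a heterodienophile.

Start on the left, where you see two molecules. The first is a five-membered carbon ring with a methyl ester group on it. Its ring holds C7, C1, C8, C4 and one methylene carbon, which is joined to both C7 and C4. Where are the double bonds? One lies between C7 and C1, the other between C8 and C4, and the single bond C8-C1 links them. C7 carries the ester group and has no hydrogen, while C1, C8 and C4 carry one hydrogen each. The second molecule is the aldehyde: C5 is double-bonded to O3 and carries a methyl group and a hydrogen.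

Now, what changes? Two bonds form. C4-C5 joins the ring carbon C4 to the aldehyde carbon, and C7-O3 joins the ester-bearing carbon to the aldehyde oxygen. C5-O3 drops to a single bond. C1-C7 and C4-C8 each drop to a single bond, and C8-C1 rises to a double bond.

What is new in the product? You now have a bicycle: the new bonds close a second ring through O3 and C5, and the methylene carbon bridges C4 and C7. C7 bears the ester group and O3, C4 bears C5 and its hydrogen, and C5 bears the methyl group, a hydrogen and O3. The saddle point of this step is exo, and there the reacting atoms form a ring of six atoms.

The geometries come from B3LYP-D3(BJ)/def2-SVP; the barriers, electronic energies in the gas phase, count from the separated molecules. This step's barrier is 22.1 kcal/mol at B3LYP-D3(BJ)/def2-SVP and 25.9 kcal/mol at B3LYP-D3(BJ)/def2-TZVP: it moves by +3.8 kcal/mol. The 638 steps of its class computed alike show +3.9 kcal/mol in the median for that change, eight of ten between +3.0 kcal/mol and +4.9 kcal/mol: this step lies inside that span. Add the class's median to a barrier at B3LYP-D3(BJ)/def2-SVP: in eight of ten or more of these steps the sum lay within 1.0 kcal/mol of the barrier at B3LYP-D3(BJ)/def2-TZVP; on a next step of the class allow for as much. Tried on this step: 26.0 kcal/mol expected, 25.9 kcal/mol found at B3LYP-D3(BJ)/def2-TZVP: off by 0.1 kcal/mol, inside the allowance.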